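`CC[S:4]([CH2:5][CH3:6])=[N:3]C(=O)CC#N`

The bonds that have to be made and broken are H6-N3, H6-C6 and C5-S4, and the drawing carries the labels of their heavy atoms: `CC[S:4]([CH2:5][CH3:6])=[N:3]C(=O)CC#N>>[CH2:6]=[CH2:5].CC[S:4][NH:3]C(=O)CC#N`. As drawn, from left to right, this step is a syn elimination of a sulfilimine over five centres, the nitrogen taking the beta hydrogen, giving an alkene and a sulfenamide.

The reactant, `CC[S:4]([CH2:5][CH3:6])=[N:3]C(=O)CC#N`, is one neutral open-chain molecule. Its sulfur, S4, carries two ethyl groups and a double bond to the nitrogen N3. One of these ethyl groups is the reacting one: C5 is its methylene carbon, bonded to S4 and bearing two hydrogens, and C6 is its methyl carbon, bearing three hydrogens, of which H6 is one. N3 carries no hydrogen in the reactant. Its other substituent is an acyl group: a carbonyl carbon bonded to N3, then a methylene carbon that bears the cyano group. In the drawing, the atoms from H6 to N3 run in a chain through C6, C5 and S4.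

H6-C6 breaks, H6-N3 forms, and C5-S4 breaks as well, while C6-C5 rises to a double bond. One molecule gives two: ethene, `[CH2:6]=[CH2:5]`, built from C5 and C6, and `CC[S:4][NH:3]C(=O)CC#N`, in which N3 now bears the former H6 and the acyl group, S4 bears one ethyl group, and a single sulfur-nitrogen bond joins the two.

The two barriers told here count from the reactant at its lowest located minimum; in this class one molecule passes through the saddle point; all at B3LYP-D3(BJ)/def2-SVP, geometries and harmonic frequencies too, as an ideal gas at 298.15 K and 1 atm. Zero-point energy, thermal enthalpy and entropy all change on the way up; the first two changes, and minus the temperature times the third, make the electronic barrier a free energy of activation. The correction of -2.3 kcal/mol carries this step's electronic barrier, 25.9 kcal/mol, to the barrier in free energy, 23.6 kcal/mol. -3.6 kcal/mol is the median correction over 95 of the class's steps, and -4.2 kcal/mol to -3.1 kcal/mol holds four in five of them; the step told here lies over that range. Expect a further step's barrier in free energy to be its electronic barrier less 3.6 kcal/mol, with a margin of 0.6 kcal/mol, as in at least four of five counted steps of the class. 25.9 kcal/mol less 3.6 kcal/mol leaves 22.3 kcal/mol; computed: 23.6 kcal/mol; the gap, 1.3 kcal/mol, lies outside the margin. This step's electronic barrier is better taken from ωB97M-V/def2-TZVP, which on the same geometries gives 37.3 kcal/mol.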